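`COC(=O)C[N:3]=[N+:4]=[N-:6].CCS(=O)(=O)[C:5]#[N:8]`

N3, one end of the azide chain, carries a methylene group that leads to a methyl ester, and C5, the carbon of the cyano group, is bonded directly to the sulfur of an ethylsulfonyl group: `COC(=O)C[N:3]=[N+:4]=[N-:6].CCS(=O)(=O)[C:5]#[N:8]>>CCS(=O)(=O)[c:5]1[n:3](CC(=O)OC)[n:4][n:6][n:8]1`. The step drawn here, read from left to right, is a 1,3-dipolar cycloaddition of an organic azide to a cyano group. The left side holds two molecules. One is methyl azidoacetate, with an open chain of three nitrogens, N3, N4 and N6, drawn with a formal plus charge on N4 and a formal minus charge on N6. The other is ethanesulfonyl cyanide, in which C5-N8 is a triple bond. The right side holds one molecule, a tetrazole: a five-membered ring of one carbon and four nitrogens, read round as C5, N3, N4, N6, N8 and back to C5. Two bonds form. N3-C5 forms between the ester-bearing end of the azide and the cyano carbon, and this puts the ethylsulfonyl group and the methylene group on neighbouring ring atoms. N6-N8 forms between the other end of the azide and the cyano nitrogen, and this closes the ring. Each of N3, C5, N6 and N8 has one new neighbour on the product side. No bond breaks outright. C5-N8 is a double bond in the ring as drawn, and the product carries no formal charges. Throughout this class two molecules become one; the level is B3LYP-D3(BJ)/def2-SVP in the gas phase, for geometries and harmonic frequencies too; each reaction energy is the difference between the separate, relaxed molecules of the two sides: what the product side has, less what the reactant side has; free energies are for ideal gases at 298.15 K, each species at 1 atm; the entropy term of a correction is minus that temperature times the change of entropy, so a loss of entropy gives it a plus sign. The correction of this step is +19.1 kcal/mol: its reaction energy is -45.7 kcal/mol in electronic energy and -26.6 kcal/mol in free energy. The entropy term alone comes to +16.0 kcal/mol: the product is one molecule where two moved and turned freely, and that motion is now vibration; the rest of the correction, +3.1 kcal/mol, is zero-point energy and thermal enthalpy. For the 30,148 computed steps of whatever class in which two molecules become one, the largest with 28 non-hydrogen atoms, the middle one of the corrections is +18.1 kcal/mol; four in five stay between +16.0 kcal/mol and +19.8 kcal/mol; so the rule by the count of molecules reads, for a step of no known class: its electronic reaction energy plus 18.1 kcal/mol, with 2.1 kcal/mol as the margin. That count is mostly of cycloadditions, though, and a whole class of any kind can lie outside its margin, often at about 15 kcal/mol. Narrowed to this class (31 counted steps) the median correction is +17.5 kcal/mol and four in five fall between +16.9 kcal/mol and +18.2 kcal/mol; this step's own correction lies over that range. For a further step of the class: add 17.5 kcal/mol to its electronic reaction energy to obtain the one in free energy; margin 0.7 kcal/mol, and at least four in five of the counted corrections lie that near the median; what the margin covers is the correction's spread, not the error of a reaction energy. This step by the count of molecules: -27.6 kcal/mol, against -26.6 kcal/mol from the calculation, a gap of 1.0 kcal/mol, inside the count's margin of 2.1 kcal/mol. With the class known, -45.7 kcal/mol plus 17.5 kcal/mol comes to -28.2 kcal/mol, which leaves 1.6 kcal/mol to the computed -26.6 kcal/mol, outside the class's margin of 0.7 kcal/mol; of the two the rule by the count of molecules lands nearer.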